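`CCC[C:5]#[N+:1][S-:7].c1coc([CH:2]=[CH2:8])n1>>CCC[C:5]1=[N:1][S:7][CH2:8][C@H:2]1c1ncco1`

`CCC[C:5]#[N+:1][S-:7].O=C[CH:2]=[CH2:8]>>CCC[C:5]1=[N:1][S:7][CH2:8][C@H:2]1C=O`

Taken from left to right as drawn, each of the two reactions is a 1,3-dipolar cycloaddition of a nitrile sulfide to an alkene.

Same in both: the left-hand side holds the same nitrile sulfide, a propyl chain on C5 with N1 drawn positive and S7 drawn negative, plus an alkene with its double bond between C2 and C8. C8 is a bare methylene end. The right-hand side is a single molecule with a five-membered ring. Its ring atoms are C5, N1, S7, C8 and C2, with S7 bonded to N1 and C8, and C2 drawn as a stereocentre. The new bonds are C5-C2 and S7-C8. No bond is gone outright. C2-C8 drops to a single bond, and C5-N1, a triple bond on the left, is drawn double on the right. N1 and S7 carry no formal charge there.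

The one changed group stands on C2, an atom whose bonds change, on both sides. In the oxazol-2-yl member it is the oxazol-2-yl group, joined through the carbon between its oxygen and nitrogen; in the formyl member it is the formyl group, joined through its carbonyl carbon. On the right-hand side C2 is a ring carbon bonded to C5 and C8, and the group is a substituent on it.

One definition serves both members: right-hand side less left-hand side, taken between the separate, relaxed molecules of the two sides; lower means further towards the negative; at 1.0 kcal/mol or less apart, two reaction energies are too close to call; gas phase and electronic energy are common to the four reaction energies; the four numbers rest on the structures optimised at B3LYP-D3(BJ)/def2-SVP.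

Taken at B3LYP-D3(BJ)/def2-SVP, the reaction energy is -40.4 kcal/mol in the oxazol-2-yl member's case and -40.1 kcal/mol in the formyl member's: a difference of 0.3 kcal/mol, too close to call.

The oxazol-2-yl member's reaction energy at ωB97M-V/def2-TZVP amounts to -48.2 kcal/mol, the formyl member's to -46.7 kcal/mol; the two differ by 1.5 kcal/mol, with the oxazol-2-yl member the lower.

Subtracting the oxazol-2-yl member's reaction energy from the formyl member's gives the energy of a formal exchange: the formyl member's reaction forwards, the oxazol-2-yl member's backwards.

On going from B3LYP-D3(BJ)/def2-SVP to ωB97M-V/def2-TZVP the reaction energy of the oxazol-2-yl member shifts by -7.8 kcal/mol, the one of the formyl member by -6.6 kcal/mol; the difference between the two changes by 1.2 kcal/mol, from +0.3 kcal/mol to +1.5 kcal/mol.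

From 621 reactions of this class 1,131 pairs were formed and counted: a reaction energy shifts by 7.4 kcal/mol in the median, a difference by 0.5 kcal/mol (sizes only); eight in ten differences change by 1.1 kcal/mol at most; a lower member can be named at B3LYP-D3(BJ)/def2-SVP in 879 pairs: at ωB97M-V/def2-TZVP the same member is lower in 798, the other in none, and the call is too close in 81; the pairs counted for the class include this pair.

For a pair of the class that was not counted, the difference at B3LYP-D3(BJ)/def2-SVP serves as the estimate at ωB97M-V/def2-TZVP, to within 1.1 kcal/mol eight times out of ten; the ranking is kept in 798 of 879 ranked pairs; one reaction energy alone shifts by 7.4 kcal/mol in the median, at least double the 0.5 kcal/mol of a difference; the 1.1 kcal/mol reflects how the differences scatter, not how accurate either level is.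

Held against that rule, this pair's difference changes by 1.2 kcal/mol, outside the rule's 1.1 kcal/mol; no ranking can be given at B3LYP-D3(BJ)/def2-SVP; at ωB97M-V/def2-TZVP the oxazol-2-yl member is the lower.

How often such an estimate holds was counted on some computed cases of the class; for further cases it may hold less often.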